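Which ring of atoms carries the bond changes in `C[C:8](N)=[O:4].C=[N:5][CH:9](C)C>>C=[N:5][C:8](C)(N)[O:4][CH:9](C)C`, and how is the barrier of this step to be read?

That ring belongs to the saddle point: four reacting atoms, C8, O4, C9 and N5, joined in that order. This step is classed by the bonds that change in it: a carbon-nitrogen bond forms, a carbon-oxygen bond forms, a carbon-nitrogen bond breaks and a carbon-oxygen double bond becomes a single bond; the other members are steps that start from two molecules, taken from a public data set and computed anew, that share this pattern. The sorting looks at the changing bonds and at which of them share an atom, at nothing beyond in the molecules; the members hold up to 10 non-hydrogen atoms.

Look at the two molecules as drawn. One is acetamide, whose carbonyl carbon C8 bears a methyl group and an amino group with two hydrogens, and is joined to O4 by a double bond. The other is an imine: N5 carries a methylene end through a double bond and an isopropyl group through its single bond to C9, and C9 bears one hydrogen and two methyl groups. Neither molecule carries a formal charge. Each of the four reacting atoms stands in two of the changing bonds. N5-C8 forms, joining the imine nitrogen to the carbonyl carbon. C9-O4 forms, joining the isopropyl carbon to the carbonyl oxygen. C9-N5 breaks, parting the isopropyl group from the nitrogen, and C8-O4 drops to a single bond. In the one product, C8 is a carbon with four single bonds, to the methyl group, the amino group, N5 and O4. O4 is an ether oxygen bridging C8 and C9, and N5 bears the methylene end and C8.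

B3LYP-D3(BJ)/def2-SVP for energies, geometries and harmonic frequencies alike, ideal gases at 298.15 K and 1 atm each; in this class two molecules meet at the saddle point, and barriers count from the separated molecules. Zero-point energy, thermal enthalpy and entropy all change on the way up; the first two changes, and minus the temperature times the third, make the electronic barrier a free energy of activation. In free energy the barrier of this step reads 85.6 kcal/mol, in electronic energy 71.0 kcal/mol: they differ by the correction, +14.6 kcal/mol. Two molecules become one unit at the saddle point, so free motion turns into vibration: the entropy term alone comes to +14.8 kcal/mol. Counted over 120 of the class's steps, the correction has a median of +14.0 kcal/mol; the middle four fifths reach from +11.8 kcal/mol to +15.4 kcal/mol; the step told here lies inside that range. On a further step of the class add 14.0 kcal/mol to the electronic barrier and keep a margin of 2.2 kcal/mol: that held in at least four of five counted steps. This step's own sum, 85.0 kcal/mol, misses the computed 85.6 kcal/mol by 0.6 kcal/mol: inside the margin.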